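Bonds to make in `C/[N+:3]([O-:9])=[CH:2]/C1CC1.CS(=O)(=O)[C:8]#[N:7]>>CS(=O)(=O)[C:8]1=[N:7][C@H:2](C2CC2)[N:3](C)[O:9]1`: C2-N7 and O9-C8, with none to break outright. As drawn, from left to right, this step is a 1,3-dipolar cycloaddition of a nitrone to a nitrile.

The left-hand molecule is the nitrone. Its reacting unit runs C2, N3, O9: C2 is double-bonded to N3, N3 carries a formal plus charge, and O9 carries the formal minus. C2 bears one hydrogen and a cyclopropyl group, and N3 bears a methyl group. The partner is the nitrile, with C8 triple-bonded to N7. C8 is bonded through sulfur to a methylsulfonyl group, and N7 is the bare end of the nitrile, with no substituent.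

The product side is one neutral molecule built on a five-membered ring, in the order O9, C8, N7, C2, N3. C2-N3 drops to a single bond. N7-C8 is drawn double here, where the nitrile has it triple. N3 is now a neutral nitrogen with three single bonds, to the methyl group, C2 and O9. C8 has become a ring carbon bonded to O9, N7 and sulfur. With N7 as its new neighbour, C2 has four different substituents and is a stereocentre in the drawn product.

Electronic energies in the gas phase are used throughout; the geometries come from B3LYP-D3(BJ)/def2-SVP and stay the same at both levels; reaction energies are differences between the separate, relaxed molecules of the two sides. From B3LYP/def2-SVP to B3LYP-D3(BJ)/def2-SVP this step's reaction energy goes from -27.1 kcal/mol to -34.6 kcal/mol; the shift is -7.5 kcal/mol. For this class (67 counted steps), shifts run from -6.9 kcal/mol to -4.8 kcal/mol in eight cases of ten, with a median of -5.8 kcal/mol; this step, one of those counted, lies under that span. Given a further step of the class, the estimate of the reaction energy at B3LYP-D3(BJ)/def2-SVP is the value at B3LYP/def2-SVP less 5.8 kcal/mol, with a margin of 1.1 kcal/mol, as far as that span reaches from the median; what the margin covers is the shift's spread among the counted steps, not the error of either level. For this step the rule yields -27.1 kcal/mol less 5.8 kcal/mol, that is -32.9 kcal/mol; the calculation at B3LYP-D3(BJ)/def2-SVP has -34.6 kcal/mol, a gap of 1.7 kcal/mol, outside the margin.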